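`N[c:5]1o[cH:8][c:7](O)[n:2]1`

Bonds that change in this step: C5-C8 forms, and that is the one new bond as drawn. Nothing is marked as breaking. The other changes sit in the bond orders around it. C7-C8 drops to a single bond, C7-N2 rises to a double bond, and C5-N2 drops to a single bond.

The starting material is `N[c:5]1o[cH:8][c:7](O)[n:2]1`, a five-membered ring with an amino group on C5 and a hydroxyl group on C7. C5 and C8 both hang on the ring oxygen, so joining them makes a three-membered ring fused onto what remains. The product is `N[C@@:5]12O[C@@H:8]1[C:7](O)=[N:2]2`, a bicycle in which C5 carries four single bonds and C8 keeps its hydrogen. At the saddle point the reacting atoms C5 and C8 form a ring of three atoms with the bridging oxygen.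

Note to self on how the numbers were made. The saddle point and the minima on both sides were optimised at B3LYP-D3(BJ)/def2-SVP; every other level is a single point on those structures. The convention for what comes below: unless something else is named, an energy here is an electronic energy at B3LYP-D3(BJ)/def2-SVP in the gas phase, and a barrier is counted from the minimum at the reactant end of the path.

Questions I want answered. How high is the climb to closing C5-C8 at the geometry's own level? How much does the number move when the dispersion term is taken out? How much does it move at the other level?

For the climb, the calculation finds a barrier of 76.9 kcal/mol in electronic energy above the minimum at the reactant end of the path at B3LYP-D3(BJ)/def2-SVP in the gas phase. The product end of the path then comes out with a 68.7 kcal/mol reaction energy in electronic energy between the minima at the two ends of the path at B3LYP-D3(BJ)/def2-SVP in the gas phase.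

Next, the same job minus the dispersion correction. Here I get a barrier of 76.7 kcal/mol in electronic energy above the minimum at the reactant end of the path at B3LYP/def2-SVP//B3LYP-D3(BJ)/def2-SVP in the gas phase, alongside a 68.5 kcal/mol reaction energy in electronic energy between the minima at the two ends of the path at B3LYP/def2-SVP//B3LYP-D3(BJ)/def2-SVP in the gas phase. On the correction itself: at B3LYP-D3(BJ)/def2-SVP, in electronic energy, the D3(BJ) dispersion term moves the barrier, counted from the minimum at the reactant end of the path, by 0.2 kcal/mol, which counts as about the same.

Then the remaining level. The single points yield a barrier of 73.5 kcal/mol in electronic energy above the minimum at the reactant end of the path at M06-2X/def2-TZVP//B3LYP-D3(BJ)/def2-SVP in the gas phase, and for the two ends a 64.1 kcal/mol reaction energy in electronic energy between the minima at the two ends of the path at M06-2X/def2-TZVP//B3LYP-D3(BJ)/def2-SVP in the gas phase. Set against the geometry's own level, in electronic energy in the gas phase, the change from B3LYP-D3(BJ)/def2-SVP to M06-2X/def2-TZVP//B3LYP-D3(BJ)/def2-SVP lowers the barrier, counted from the minimum at the reactant end of the path, by 3.4 kcal/mol.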